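Step to keep on file: `N#C[C:3]1=[C:8](c2ccc(F)cc2)[C@@H:7]2O[C@H:1]1[CH:2]=[CH:9]2>>N#C[C:3]#[C:8]c1ccc(F)cc1.o1[cH:7][cH:9][cH:2][cH:1]1`.

The forecaster reasoned that the furan ring waiting inside the bicycle would pull the step along, and it thought that the release of two fragments would help.

Now the drawing itself, before any number. The left side is a six-membered carbon ring with an oxygen bridge across it. Going round that ring, the atoms are C1, C3, C8, C7, C9 and C2, and the oxygen sits between C1 and C7. C3 carries the cyano group and C8 carries the fluorophenyl group. The ring has two double bonds, C3-C8 and C9-C2. The right side is the alkyne `N#C[C:3]#[C:8]c1ccc(F)cc1` plus furan `[cH:2]1[cH:9][cH:7]o[cH:1]1`. Two bonds break, C1-C3 and C7-C8. C3-C8 is drawn triple on the right. C9-C2 drops to a single bond, while C7-C9 and C2-C1 gain double-bond character.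

The step drawn here, read from left to right, is a retro-Diels-Alder loss of an alkyne from a 7-oxanorbornadiene to a furan.

Next, the forecaster's route to a barrier. The forecaster assumed that furan adducts of activated alkynes would come apart on mild heating. It reasoned that the gain from releasing two fragments would offset part of the cost of breaking two bonds. The forecaster also argued that the oxygen bridge would help to lower the barrier.

Then its route to the geometry. The forecaster expected the two bonds to stretch unequally, because the substituents on C3 and C8 differ. It reasoned that C8 could spread developing density over the aryl ring. That should leave C7-C8 the longer of the two breaking bonds at the transition state, with the difference staying small. Last came the look of the saddle point. The forecaster concluded that the bonding character there would lie midway between a normal single bond and full separation, so the transition state should be central.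

Those are the items to check, one at a time, and the convention comes before them. The level is PBE0-D3(BJ)/def2-TZVP//B3LYP-D3(BJ)/def2-SVP in the gas phase and the energies are given in free energy (low modes after Grimme, 1 M), unless something else is named; a barrier is counted from the minimum at the reactant end of the path.

Height of the climb comes first. The calculation gives a barrier of 34.8 kcal/mol in free energy (low modes after Grimme, 1 M) above the minimum at the reactant end of the path at PBE0-D3(BJ)/def2-TZVP//B3LYP-D3(BJ)/def2-SVP in the gas phase.

The blind forecast of 28.0 kcal/mol for the barrier in free energy (low modes after Grimme, 1 M) above the minimum at the reactant end of the path at PBE0-D3(BJ)/def2-TZVP//B3LYP-D3(BJ)/def2-SVP in the gas phase lies 6.8 kcal/mol under the calculated value.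

Next comes a 10.6 kcal/mol reaction energy in free energy (low modes after Grimme, 1 M) between the minima at the two ends of the path at PBE0-D3(BJ)/def2-TZVP//B3LYP-D3(BJ)/def2-SVP in the gas phase.

Now the geometry of the two bonds that break, taken one by one. The optimised structures give C7-C8 measuring 1.56 Å at the reactant end of the path, and then C7-C8 measuring 2.07 Å at the transition state. For this bond, the forecast of 2.25 Å for C7-C8 is 0.18 Å longer than the calculated value.

The bond from C1 to the cyano-bearing carbon is the next one to ask about. The same two structures give C1-C3 measuring 1.56 Å at the reactant end of the path, and then C1-C3 measuring 2.25 Å at the transition state.

The forecast of 2.15 Å for C1-C3 is 0.10 Å shorter than the calculated value and counts as a hit.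

C1-C3 at the transition state, 2.25 Å, is longer than C7-C8, 2.07 Å. The forecast that C7-C8 would be the longer of the two does not hold.

Lengths are one measure, and the bonding left at the saddle point is another. Here by bond order is meant the Wiberg bond order in the IAO basis, by charge the IAO charge, at B3LYP-D3(BJ)/def2-SVP. The two breaking bonds appear as C7-C8 with a bond order of 0.44 at the transition state and C1-C3 with a bond order of 0.32. In the ring that becomes furan there stand C7-C9 with a bond order of 1.28, C2-C1 with a bond order of 1.32 and C9-C2 with a bond order of 1.55. In the part that becomes the alkyne there is C3-C8 with a bond order of 2.14.

How far have the two breaking bonds come? C7-C8 has covered 54% of the way to its product bond order, and C1-C3 has covered 66% of the way to its product bond order. On average the two breaking bonds stand at 60% of their change in bond order.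

On where the transition state sits along the path, the blind forecast that the transition state would be central does not hold: the saddle point is late.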